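A: Two bonds have to break in `C[C@@H:1]1[CH:2]=[C:4](c2ccc([N+](=O)[O-])cc2)[CH2:8][C:9]1=[O:3]>>C/[CH:1]=[CH:2]\[C:4](c1ccc([N+](=O)[O-])cc1)=[CH2:8].[C-:9]#[O+:3]`, C1-C9 and C8-C9, and C9 leaves with O3. Between atoms that were apart, nothing forms.

B: Both broken bonds end at C9. What remains of the ring?

A: The ring as drawn has five atoms: C1, C2, C4, C8 and C9. Take C9 away and an open chain of C1, C2, C4 and C8 remains, with the methyl group on C1 and the nitrophenyl group on C4.

B: And the bonds along that chain?

A: C1-C2 rises to a double bond, C4-C8 rises to a double bond, and C2-C4 drops to a single bond, while outside the chain C9-O3 rises to a triple bond.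

B: As drawn, from left to right, this step is a cheletropic loss of carbon monoxide from a cyclic ketone to a diene.

A: The saddle point and the minima on both sides were optimised at B3LYP-D3(BJ)/def2-SVP, and each other level is a single point on those structures.

B: How high is the saddle point, and how far does its number differ from level to level?

A: Unless something else is named, an energy here is an electronic energy at B3LYP-D3(BJ)/def2-SVP in the gas phase, and a barrier is counted from the reactant at its lowest located minimum. The optimised structures give a barrier in electronic energy above the reactant at its lowest located minimum at B3LYP-D3(BJ)/def2-SVP in the gas phase that comes to 57.8 kcal/mol.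

B: What comes of a different basis set on the same structures?

A: That single point carries a barrier in electronic energy above the reactant at its lowest located minimum at B3LYP-D3(BJ)/def2-TZVP//B3LYP-D3(BJ)/def2-SVP in the gas phase that comes to 53.7 kcal/mol.

B: And the next level?

A: The calculation there has a barrier in electronic energy above the reactant at its lowest located minimum at M06-2X/6-311+G(d,p)//B3LYP-D3(BJ)/def2-SVP in the gas phase that comes to 57.7 kcal/mol.

B: The remaining one?

A: It brings a barrier in electronic energy above the reactant at its lowest located minimum at ωB97X-D/def2-TZVP//B3LYP-D3(BJ)/def2-SVP in the gas phase that comes to 62.4 kcal/mol.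

B: Now the two sides as separate molecules. What lies between them, in the same order of levels?

A: The optimised structures give a reaction energy of 32.2 kcal/mol in electronic energy between the separate, relaxed molecules of the two sides at B3LYP-D3(BJ)/def2-SVP in the gas phase. The change of basis set brings a reaction energy of 25.6 kcal/mol in electronic energy between the separate, relaxed molecules of the two sides at B3LYP-D3(BJ)/def2-TZVP//B3LYP-D3(BJ)/def2-SVP in the gas phase. The next single point carries a reaction energy of 25.8 kcal/mol in electronic energy between the separate, relaxed molecules of the two sides at M06-2X/6-311+G(d,p)//B3LYP-D3(BJ)/def2-SVP in the gas phase. The remaining one has a reaction energy of 29.6 kcal/mol in electronic energy between the separate, relaxed molecules of the two sides at ωB97X-D/def2-TZVP//B3LYP-D3(BJ)/def2-SVP in the gas phase.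

B: Back to the saddle point. Set each single point against the level of the geometry. What of the change of basis set?

A: In electronic energy in the gas phase, the change from B3LYP-D3(BJ)/def2-SVP to B3LYP-D3(BJ)/def2-TZVP//B3LYP-D3(BJ)/def2-SVP lowers the barrier, counted from the reactant at its lowest located minimum, by 4.0 kcal/mol.

B: The second single point?

A: In electronic energy in the gas phase, the change from B3LYP-D3(BJ)/def2-SVP to M06-2X/6-311+G(d,p)//B3LYP-D3(BJ)/def2-SVP moves the barrier, counted from the reactant at its lowest located minimum, by 0.1 kcal/mol, which counts as about the same.

B: And the third?

A: In electronic energy in the gas phase, the change from B3LYP-D3(BJ)/def2-SVP to ωB97X-D/def2-TZVP//B3LYP-D3(BJ)/def2-SVP raises the barrier, counted from the reactant at its lowest located minimum, by 4.7 kcal/mol.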